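How high is the barrier for this step, and how long are its two changing bonds at the transition state: `Nc1ncnc2c1ncn2[C@@H]1O[C@H](CSCCNC[C@H]2C[N@+:3]([CH2:7][CH:5]=[CH2:6])([O-:1])Cc3ccccc32)[C@@H](O)[C@H]1O>>c1n(c2c(c(ncn2)N)n1)[C@H]1[C@H](O)[C@@H]([C@H](O1)CSCCNC[C@H]1C[N:3]([O:1][CH2:6][CH:5]=[CH2:7])Cc2ccccc21)O`?

The forecaster reasoned that the step would remove the charge separation of the amine oxide. It reasoned that a weak, polarized bond from the cationic nitrogen would give way to a carbon-oxygen bond, and that the driving force should be strong.

In kind, the step is a [2,3]-sigmatropic shift of an N-allyl amine oxide.

Let us read the drawn structures slowly. In the reactant, the ring nitrogen N3 has a formal positive charge, and it bears O1, with a formal negative charge, and the allyl group through C7. That allyl group has its double bond between C5 and C6. In the product, O1 stands between N3 and C6, and the double bond lies between C5 and C7. So C6-O1 forms and C7-N3 breaks, while C5-C7 becomes a double bond and C6-C5 drops to a single bond.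

For the barrier, the forecaster argued that nothing would stabilize the bare amine oxide in the gas phase, and that this would tend to lower the barrier. It also expected that the secondary amine and the ribose hydroxyl groups of the side chain could make contacts with O1, and that such contacts would hold the oxygen back and raise the barrier. The forecaster expected C7-N3 to be clearly stretched at the saddle point, since the breaking of this weak bond should come first. It thought that the forming C6-O1 bond should remain long, and it pictured an early but fairly synchronous transition state.

Now let us turn to the calculation.

The neural network potential OrbMol v2 produced the energies and coordinates.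

Barriers start from the minimum at the start of the path, as gas-phase electronic energy.

The climb for this step comes out as a 24.7 kcal/mol barrier. The path was traced from one starting conformer.

The blind guess of 19.0 kcal/mol for the barrier ended up 5.7 kcal/mol too low.

The energy balance of the whole step is a reaction energy of -8.6 kcal/mol, from start to end of the path.

Next we look at the bonds themselves. Wiberg bond orders were taken from GFN2-xTB. The two bonds drawn as forming and breaking carry a bond order of 0.47 for C6-O1 at the saddle and a bond order of 0.35 for C7-N3. Within the allyl unit, the computation shows a bond order of 1.50 for C5-C7 and a bond order of 1.39 for C6-C5. By these bond orders, the saddle lies later than the early one that the forecaster pictured.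

Lengths come last. The bond that breaks shows C7-N3 of length 1.51 Å at the path's start and C7-N3 at 1.99 Å at the saddle.

The guess of 2.00 Å for C7-N3 ended up 0.01 Å too long.

The new bond appears as C6-O1 at 1.42 Å at the path's product end and C6-O1 at 1.90 Å at the saddle point.

The guess of 2.10 Å for C6-O1 lay 0.20 Å too long. The potential aims to copy ωB97M-V in def2-TZVPD. A fit to DFT on related steps lowered the energy of the saddle point by three tenths of a kcal/mol. A hydrogen bond that is not drawn joins a hydrogen on nitrogen to O1 at the start.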